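`[CH2:3]=[O+:7][O-:5].C[C:1]1=[CH:2]CCCC1=O>>C[C@@:1]12C(=O)CCC[C@@H:2]1[O:5][O:7][CH2:3]2`

`[CH2:3]=[O+:7][O-:5].O=C1CCC[CH:2]=[C:1]1F>>O=C1CCC[C@@H:2]2[O:5][O:7][CH2:3][C@:1]12F`

One class holds both reactions shown: taken from left to right as drawn, either one is a 1,3-dipolar cycloaddition of a carbonyl oxide to an alkene.

The methyl member and the fluoro member have the same carbonyl oxide on their left-hand sides: its methylene carbon C3 is double-bonded to the positively charged central oxygen O7, and O7 carries the negatively charged terminal oxygen O5. The second species on each left-hand side is a six-membered ring ketone with the ring double bond C1-C2, in which C1 is joined to the carbonyl carbon. The right-hand side of each reaction is one molecule: a five-membered ring of C1, C2, O5, O7 and C3 is fused to the ketone ring along C1-C2. Two bonds form, C3-C1 and O5-C2. C3-O7 drops to a single bond, C1-C2 drops to a single bond, and the formal charges on O7 and O5 are gone. The one group that is changed is the substituent on C1, a methyl group in the methyl member and a fluorine atom in the fluoro member. On the left-hand side this group is attached to an alkene carbon, and on the right-hand side to a ring-fusion carbon bonded to C3, so on both sides its place is directly on an atom whose bonds change.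

Neither the kind of energy nor the level changes: each number is an electronic reaction energy at B3LYP-D3(BJ)/def2-SVP; the four numbers rest on the structures optimised in the gas phase; one definition serves both members: right-hand side less left-hand side, taken between the separate, relaxed molecules of the two sides; reaction energies are ranked with their signs, the more negative being the lower, and not ranked at 1.0 kcal/mol or less apart.

The methyl member's reaction energy in the gas phase amounts to -61.8 kcal/mol, the fluoro member's to -62.5 kcal/mol: too close to call, the difference being 0.7 kcal/mol.

In a conductor-like polarizable continuum model of acetonitrile, -57.2 kcal/mol is computed as the reaction energy of the methyl member, -55.8 kcal/mol as that of the fluoro member; the two differ by 1.4 kcal/mol, with the methyl member the lower.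

Run the fluoro member's reaction forwards and the methyl member's backwards, on paper: the energy of that exchange is the fluoro member's reaction energy less the methyl member's.

Between the gas phase and the conductor-like model of acetonitrile the shifts in reaction energy are +4.6 kcal/mol for the methyl member, +6.7 kcal/mol for the fluoro member: the difference goes from -0.7 kcal/mol to +1.4 kcal/mol, a change of 2.1 kcal/mol.

From 175 reactions of this class 196 pairs were formed and counted: a reaction energy shifts by 4.6 kcal/mol in the median, a difference by 0.6 kcal/mol (sizes only); eight in ten differences change by 1.1 kcal/mol at most; of 136 pairs with a lower member in the gas phase, that member is still the lower in the conductor-like model of acetonitrile in 127, the other one in none, and the call is too close in 9; this pair was itself counted.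

On a further pair from this class, carry the difference in the gas phase over unchanged; eight times out of ten the difference in the conductor-like model of acetonitrile lies within 1.1 kcal/mol of that; in 127 of the 136 ranked pairs the lower member stays the same; the 0.6 kcal/mol of a difference compares with 4.6 kcal/mol for a reaction energy on its own: at least double; the accuracy of the continuum model is not what these counts test.

This pair's own difference changes by 2.1 kcal/mol between the two settings, outside the rule's 1.1 kcal/mol; in the gas phase no lower member can be named, while in the conductor-like model of acetonitrile the methyl member lies lower.

How often such an estimate holds was counted on some computed cases of the class; for further cases it may hold less often.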